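Start with what the forecaster could see: the structures of the reaction, `C(F)(F)(c1ccc(cc1)-n1ccc2c1C(=O)NC[CH:2]=[C:3]2[O:6][CH2:1][CH:9]=[CH2:5])F>>FC(F)(c1ccc(cc1)-n1c2C(=O)NC[C@@H:2]([CH2:5][CH:9]=[CH2:1])[C:3](=[O:6])c2cc1)F`, and the bonds that change in it. Hidden from it was every number of the calculation. The drawing shows the Claisen rearrangement of an allyl enol ether.

Read the drawing with me. In the reactant, the allyl chain C1, C9, C5 hangs on O6, and O6 sits on C3, which carries a double bond to C2. In the product, C5 is bonded to C2, and C3 carries a carbonyl oxygen. So C5-C2 forms and C1-O6 breaks. You can also see that C9-C1 turns into a double bond, while C5-C9 and C3-C2 drop to single bonds.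

How high should the barrier be? The forecaster reasoned from the unsubstituted allyl vinyl ether. It expected the pyrrole at C3 to stabilise the transition state and the developing aryl ketone, which should lower the barrier. Against this, the forecaster argued that the reactant enol ether was itself conjugated with the pyrrole. It expected the lactam ring to limit overlap between the aryl group and the breaking array. C2 and its neighbouring methylene were thought to add a slight cost. The forecaster judged the amide and the trifluoromethylphenyl group too remote to matter much.

And what should the transition state look like? The forecaster pictured it as loose and dissociative. It expected C1-O6 to be stretched and C5-C2 to remain long. It reasoned that the donor at C3 should favour slightly more cleavage than in the parent system.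

Now open the calculation. Coordinates and energies rest on OrbMol v2, which is a neural network potential. Energies are gas-phase electronic energy, measured from the starting minimum.

How high is the saddle point? This step carries a 27.5 kcal/mol barrier. The blind guess of 27.0 kcal/mol for the barrier proved 0.5 kcal/mol too low. For the step as a whole you get a reaction energy of -21.0 kcal/mol, between the minima at either end. The path began from a single initial conformer.

Next, look at the transition state itself. Wiberg bond orders are those of GFN2-xTB. The two bonds drawn as forming and breaking show a C5-C2 bond order of 0.35 in the transition structure and a C1-O6 bond order of 0.49. At C3 the pair is a C3-C2 bond order of 1.42 and an O6-C3 bond order of 1.33. At C9 the pair is a C9-C1 bond order of 1.35 and a C5-C9 bond order of 1.54.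

Now the lengths. What does the carbon-oxygen bond measure? You find C1-O6 measuring 1.44 Å at the start of the path and a C1-O6 distance of 1.85 Å at the saddle point. The forecast of 1.98 Å for C1-O6 was 0.13 Å too long.

And the new carbon-carbon bond? The optimised structures have C5-C2 of length 1.54 Å in the path's last minimum and a C5-C2 distance of 2.19 Å at the saddle point. The forecast of 2.32 Å for C5-C2 ended up 0.13 Å too long. The potential mimics ωB97M-V with def2-TZVPD. The energy of the saddle point was lowered by three tenths of a kcal/mol, a correction fitted to DFT on steps of this kind.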